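Which bonds have to be made and broken in `CC[C:8](/[CH:5]=[N:9]/c1ccc(C(=O)OC)cc1)=[N+:4]=[N-:2]>>CC[c:8]1[cH:5][n:9](-c2ccc(C(=O)OC)cc2)[n:2][n:4]1`?

The step drawn here, read from left to right, is a ring closure of an alpha-diazoimine to a 1,2,3-triazole.

Start with the bond that has to be made: N9-N2 forms, and it is the one new link between atoms that the drawing asks for. No bond breaks. Now look at the reactant. Its reacting part is an open chain of five atoms, running N9, C5, C8, N4, N2. N9 is the imine nitrogen, joined to C5 by a double bond, and C5 is joined to C8 by a single bond. C8 carries the diazo group, where C8 is double-bonded to N4 and N4 is double-bonded to N2. N4 bears a formal positive charge and N2 a formal negative charge. The new bond joins the two ends of that chain, N9 and N2, and the product is a five-membered ring. In the triazole, drawn with localised bonds, N9-C5 and C8-N4 drop to single bonds and C5-C8 rises to a double bond. The product carries no formal charges. What sits on these atoms? N4 and N2 bear nothing beyond their neighbours in the chain. C5 bears one hydrogen and C8 bears an ethyl group. N9 bears a benzene ring, and a methyl ester group stands on that ring at the position opposite N9.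

The structures are the gas-phase ones throughout, and a solvent model is laid on them in single-point calculations; the zero of every barrier is the minimum at the reactant end of the path; barriers are told in electronic energy, at B3LYP-D3(BJ)/def2-SVP. This step's barrier is 7.0 kcal/mol in the gas phase and 7.9 kcal/mol in a conductor-like polarizable continuum model of acetonitrile; that makes a shift of +0.9 kcal/mol. Across the 39 steps counted in this class, the same change of medium shifts the barrier by +0.8 kcal/mol in the median, and by +0.7 kcal/mol to +1.0 kcal/mol in eight of ten; this step, itself not counted, lies within that span. As for a further step of this class, the barrier in the conductor-like model of acetonitrile is estimated as the one in the gas phase plus 0.8 kcal/mol; the margin that goes with the estimate is 0.2 kcal/mol, the farthest that the span runs from its median; the margin takes up the spread of the shift: how near a continuum model comes to a real solvent is another matter. Carried out on this step, the rule gives 7.0 kcal/mol plus 0.8 kcal/mol, that is 7.8 kcal/mol, beside 7.9 kcal/mol computed in the conductor-like model of acetonitrile, and that leaves 0.1 kcal/mol, inside the margin; the barrier in the gas phase, left as it is, lies 0.9 kcal/mol from the value computed in the conductor-like model of acetonitrile.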